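Across `C/[CH:9]=[CH:1]/[CH-:3][N+:7](c1cccc(C(F)(F)F)c1)=[CH2:5]>>C[C@H:9]1[CH2:5][N:7](c2cccc(C(F)(F)F)c2)[CH:3]=[CH:1]1`, the bond to be made is C5-C9, and none is drawn as broken outright. The remaining changes are changes of order. C1-C9 drops to a single bond, C3-C1 rises to a double bond, and N7-C5 drops to a single bond. The reactant as drawn carries a formal positive charge on N7 and a formal negative charge on C3. C5 is a methylene end, and C9 bears the methyl group. In the product both formal charges are gone, and C9 is a stereocentre. The product ring has five members, with the nitrogen among them, and the aryl group with its trifluoromethyl substituent stays on that nitrogen.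

As drawn, from left to right, this step is a 1,5-electrocyclisation of a C-vinyl azomethine ylide.

How high does the saddle point of this step stand above the reactant? And once one figure is on the page, which other figures belong to the same saddle point, and how far apart do they lie? Every variation below keeps the same structures and changes what is counted, or how it is counted.

Unless something else is named, an energy here is an electronic energy at ωB97M-V/def2-TZVP on geometries from B3LYP-D3(BJ)/def2-SVP in the gas phase and a barrier is counted from the reactant at its lowest located minimum. On that footing the calculation places the step at a 7.5 kcal/mol barrier at ωB97M-V/def2-TZVP//B3LYP-D3(BJ)/def2-SVP in the gas phase, in electronic energy, above the reactant at its lowest located minimum.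

Begin with the vibrations of the structures. With zero-point energy included, the step shows a 7.8 kcal/mol barrier at ωB97M-V/def2-TZVP//B3LYP-D3(BJ)/def2-SVP in the gas phase, in electronic energy with zero-point energy, above the reactant at its lowest located minimum. The enthalpy of activation is the difference in enthalpy between the saddle point and the reactant, the heat taken up in reaching the saddle point at constant pressure. The calculation arrives here at a 7.1 kcal/mol barrier at ωB97M-V/def2-TZVP//B3LYP-D3(BJ)/def2-SVP in the gas phase, in enthalpy, above the reactant at its lowest located minimum. Free energy comes next, and the step then stands at an 8.7 kcal/mol barrier at ωB97M-V/def2-TZVP//B3LYP-D3(BJ)/def2-SVP in the gas phase, in free energy (harmonic, 1 atm), above the reactant at its lowest located minimum. A separate treatment of the low modes yields an 8.5 kcal/mol barrier at ωB97M-V/def2-TZVP//B3LYP-D3(BJ)/def2-SVP in the gas phase, in free energy (low modes after Grimme, 1 atm), above the reactant at its lowest located minimum. The standard state is the remaining choice. Its change gives an 8.7 kcal/mol barrier at ωB97M-V/def2-TZVP//B3LYP-D3(BJ)/def2-SVP in the gas phase, in free energy (harmonic, 1 M), above the reactant at its lowest located minimum, and with the low modes treated apart it gives an 8.5 kcal/mol barrier at ωB97M-V/def2-TZVP//B3LYP-D3(BJ)/def2-SVP in the gas phase, in free energy (low modes after Grimme, 1 M), above the reactant at its lowest located minimum.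

Now the geometries stay and the method of the energy changes. With the saddle point and the minima on both sides kept as optimised at B3LYP-D3(BJ)/def2-SVP, the barrier in electronic energy above the reactant at its lowest located minimum in the gas phase comes to 8.9 kcal/mol at B3LYP-D3(BJ)/def2-SVP, 9.4 kcal/mol at B3LYP-D3(BJ)/def2-TZVP, 9.1 kcal/mol at M06-2X/def2-TZVP, 8.1 kcal/mol at ωB97X-D/def2-SVP and 7.5 kcal/mol at ωB97M-V/def2-TZVP. Each of these can be set against the level of the geometries. To begin with, in electronic energy in the gas phase, the change from B3LYP-D3(BJ)/def2-SVP to B3LYP-D3(BJ)/def2-TZVP//B3LYP-D3(BJ)/def2-SVP moves the barrier, counted from the reactant at its lowest located minimum, by 0.5 kcal/mol: the two values count as about the same. Next, in electronic energy in the gas phase, the change from B3LYP-D3(BJ)/def2-SVP to M06-2X/def2-TZVP//B3LYP-D3(BJ)/def2-SVP moves the barrier, counted from the reactant at its lowest located minimum, by 0.2 kcal/mol: the two values count as about the same. Likewise, in electronic energy in the gas phase, the change from B3LYP-D3(BJ)/def2-SVP to ωB97X-D/def2-SVP//B3LYP-D3(BJ)/def2-SVP moves the barrier, counted from the reactant at its lowest located minimum, by 0.8 kcal/mol: the two values count as about the same.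

Two continuum solvents remain, each in two models. For the first solvent, at B3LYP-D3(BJ)/def2-SVP, in electronic energy, a conductor-like polarizable continuum model of acetonitrile in place of the gas phase moves the barrier, counted from the reactant at its lowest located minimum, by 0.1 kcal/mol: the two values count as about the same, and at B3LYP-D3(BJ)/def2-SVP, in electronic energy, the SMD (solvation model based on density) continuum model of acetonitrile in place of the gas phase moves the barrier, counted from the reactant at its lowest located minimum, by 0.4 kcal/mol: the two values count as about the same. For the second solvent, at B3LYP-D3(BJ)/def2-SVP, in electronic energy, a conductor-like polarizable continuum model of toluene in place of the gas phase moves the barrier, counted from the reactant at its lowest located minimum, by 0.1 kcal/mol: the two values count as about the same, and at B3LYP-D3(BJ)/def2-SVP, in electronic energy, the SMD (solvation model based on density) continuum model of toluene in place of the gas phase moves the barrier, counted from the reactant at its lowest located minimum, by 0.1 kcal/mol: the two values count as about the same.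

The step shows a reaction energy of -49.6 kcal/mol at ωB97M-V/def2-TZVP//B3LYP-D3(BJ)/def2-SVP in the gas phase, in electronic energy, between the minima at the two ends of the path. The path shows a reaction energy of -43.6 kcal/mol at B3LYP-D3(BJ)/def2-SVP in the gas phase, in electronic energy, between the minima at the two ends of the path.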